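A: Start with the chain as drawn in `C/[CH:4]=[CH:9]\[C:6](N)=[C:5](\C)O`. C4 carries a methyl group and a hydrogen. C9 carries only a hydrogen. C6 bears the amino group. C5 bears both a methyl group and the hydroxyl group.

B: And the connectivity along the four labelled carbons?

A: C4 is doubly bonded to C9, C9 is singly bonded to C6, and C6 is doubly bonded to C5. The two ends, C4 and C5, are unconnected in the reactant.

B: What does the product `C[C@H:4]1[CH:9]=[C:6](N)[C@:5]1(C)O` show?

A: A ring of four carbons. C5-C4 forms. C5-C6 drops to a single bond. C6-C9 rises to a double bond. C9-C4 drops to a single bond. The amino group ends up on the ring double bond, and C5 becomes a ring carbon that keeps its methyl and hydroxyl groups. C4 and C5 are both stereocentres in the product.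

B: So one new sigma bond and three shifts of bond order, all within four atoms. That leaves me with questions. How high does the energy stand along the way? Where on the path does the transition state lie? How long is the C5-C4 contact at each point we look at?

A: Two conventions are needed for that. On energies, barriers are counted from the minimum at the reactant end of the path; unless something else is named they are given in electronic energy, in the gas phase, at B3LYP-D3(BJ)/def2-SVP. On bonding, bond orders are Wiberg bond orders in the IAO basis.

B: Then go to the reactant end of the stretch and look at the gap between the two chain ends.

A: The calculation gives this for the two termini: 5% into the stretch of the path in which the bonds change, the electronic energy at B3LYP-D3(BJ)/def2-SVP in the gas phase stands at 32.5 kcal/mol above the minimum at the reactant end of the path; C5-C4 is 2.66 Å long (bond order 0.13).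

B: Next question, then. Where is the top?

A: According to the calculation, the transition state comes at 48% of the stretch of the path in which the bonds change. As a description of its character, judged by how far the bond changes have come, the transition state is central.

B: Does the path pause anywhere, or show a second feature?

A: The calculation finds that the path has a single stage.

B: Now look beyond the top, toward the ring. What do the same two carbons show there?

A: On the product side the calculation finds that 76% into the stretch of the path in which the bonds change, the electronic energy at B3LYP-D3(BJ)/def2-SVP in the gas phase stands at 39.7 kcal/mol above the minimum at the reactant end of the path; C5-C4 is 2.00 Å long (bond order 0.75).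

B: That leaves the height of the top itself. What is it, counted as you defined?

A: The calculation yields a barrier of 48.6 kcal/mol in electronic energy above the minimum at the reactant end of the path at B3LYP-D3(BJ)/def2-SVP in the gas phase.

B: And with the second functional on the same geometries?

A: There the calculation yields a barrier of 50.5 kcal/mol in electronic energy above the minimum at the reactant end of the path at ωB97M-V/def2-TZVP//B3LYP-D3(BJ)/def2-SVP in the gas phase.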